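Look at the two structures with me, and start where the forecaster started. The forecaster thought at once of a ketene closing onto an alkene within one molecule. You can read the frame off the drawing yourself: in `C[C:8](C/[CH:5]=[CH:7]/N)=[C:3]=O` the ketene carbons are C8 and C3, C8 also carries a methyl group, and a single methylene carbon ties C8 to the double bond between C5 and C7, whose end C7 bears the amino group. In `C[C:8]12C[CH:5]1[CH:7](N)[C:3]2=O` two new bonds stand. C8-C5 forms and closes a three-membered ring over the methylene carbon. C7-C3 forms and closes a four-membered ring that holds the ketone. The reacting atoms C8, C5, C7 and C3 make a ring of four.

How high should the climb be? The forecaster reasoned that the amino group would make C5 the nucleophilic end of the alkene. It reasoned that the ketene would be electrophilic at C3 and nucleophilic at C8. The forecaster argued that the tether would force the opposite pairing to the one that the charges should want. The amino group was therefore expected to give no help to the barrier. The forecaster also held that two small rings built at once should cost a share of their price already at the saddle point. A barrier above that of an untethered ketene addition was expected.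

Which bond should be further along? The forecaster reasoned that the bond to the central ketene carbon would run in front, so that C7-C3 should be the shorter of the two. The forecaster expected C8-C5 to trail, and it thought that the short tether would still hold this pair within reach. With both bonds partly made, the forecaster judged that the transition state should be central.

Now to what the calculation gives, geometry before energy. The saddle point has a single imaginary frequency of 407i cm-1, and it shows C8-C5 at 2.11 Å and C7-C3 at 1.77 Å at the transition state. Where do these distances end up? The calculation gives C8-C5 measuring 1.57 Å at the product end of the path and C7-C3 measuring 1.57 Å.

You will want a second yardstick beside the distances, and a word on it is due: the bond orders are of Wiberg's kind, in the IAO basis and the charges are IAO charges, at B3LYP-D3(BJ)/def2-SVP. By that yardstick, the bond order of C7-C3 at the transition state, 0.59, is larger than that of C8-C5, 0.31. The two old double bonds can be followed too: the calculation gives a bond order of 1.35 for C8-C3 at the transition state and a bond order of 1.21 for C7-C5. How far has each new bond come? C7-C3 has covered 66% of the way to its product bond order, and C8-C5 has covered 36% of the way to its product bond order. For the pair as a whole, on average the two forming bonds stand at 51% of their change in bond order. And which bond moves in the vibration that carries the molecule over the top? Of the stretching of the two forming bonds in the imaginary mode, C7-C3 makes up 86%. As for the course of the whole path, along the path the bonds change in one stage, and along the path C8-C5 lags behind C7-C3.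

The forecaster's argument turned on charges, and you can look at those as well. At the start the calculation gives C5 with a charge of -0.24 e at the reactant end of the path and C7 with a charge of -0.02 e. On the ketene side it gives C8 with a charge of -0.19 e and C3 with a charge of 0.40 e.

Now the energy, and a convention before it: what follows is electronic energy at ωB97M-V/def2-TZVP on geometries from B3LYP-D3(BJ)/def2-SVP in the gas phase wherever nothing else is named, with each barrier counted from the minimum at the reactant end of the path. The calculation gives a barrier of 29.3 kcal/mol in electronic energy above the minimum at the reactant end of the path at ωB97M-V/def2-TZVP//B3LYP-D3(BJ)/def2-SVP in the gas phase. For the step from end to end it gives a reaction energy of 3.0 kcal/mol in electronic energy between the minima at the two ends of the path at ωB97M-V/def2-TZVP//B3LYP-D3(BJ)/def2-SVP in the gas phase.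

That leaves the guesses, one by one. On the height of the climb, the blind forecast of 33.0 kcal/mol for the barrier in electronic energy above the minimum at the reactant end of the path at ωB97M-V/def2-TZVP//B3LYP-D3(BJ)/def2-SVP in the gas phase came out 3.7 kcal/mol too high. On the bond that closes the three-membered ring, the blind forecast of 2.20 Å for C8-C5 at the transition state came out 0.09 Å too long, which counts as a hit. On the bond to the ketene's central carbon, the forecast of 1.90 Å for C7-C3 came out 0.13 Å too long, which counts as a hit. On the place of the saddle point along the way, the blind forecast that the transition state would be central holds: the transition state is central.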